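Start with the groups on the reaction as drawn: `COC(=O)[C@:2]12[C@H]([N+](=O)[O-])[C@H](C)[C@H:5]([CH:1]=[CH:4]1)[O:8][C:9]2=O>>COC(=O)[C:2]1=[CH:4][CH:1]=[CH:5][C@@H](C)[C@H]1[N+](=O)[O-].O=[C:9]=[O:8]`. C2 is a quaternary ring carbon with four carbon neighbours: the carbonyl carbon of a methyl ester group, the lactone carbonyl carbon C9, the alkene carbon C4, and a ring carbon that bears a nitro group. The nitro group therefore sits one carbon away from C2. C5 is the other bridgehead. It carries one hydrogen and is joined to O8, to the alkene carbon C1, and to a ring carbon that bears a methyl group. The methyl group therefore sits one carbon away from C5. C1 and C4 each carry one hydrogen and share the one carbon-carbon double bond of the reactant. C9 carries a carbonyl oxygen and is joined to O8 and C2.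

Three bridges of two atoms each link C2 and C5 in `COC(=O)[C@:2]12[CH:4]=[CH:1][C@H:5]([O:8][C:9]1=O)[C@@H](C)[C@H]2[N+](=O)[O-]`: the alkene pair C4 and C1, the lactone pair C9 and O8, and the saturated pair of ring carbons that bear the nitro and methyl groups. Any two of these bridges, with C2 and C5, make a six-membered ring. The products are the ring compound `COC(=O)C1=CC=C[C@@H](C)[C@H]1[N+](=O)[O-]` and carbon dioxide, `O=C=O`.

As drawn, from left to right, this step is a retro-Diels-Alder loss of carbon dioxide from the bicyclic adduct of a 2-pyrone and an alkene.

Two bonds break in this step, C2-C9 and C5-O8, and these are the two bonds that tie the lactone bridge to the rest of the bicycle. The bridge leaves as carbon dioxide, built from C9, O8 and the carbonyl oxygen on C9, and O8-C9 rises to a double bond. In the same step C2-C4 rises to a double bond, C1-C5 rises to a double bond, and C4-C1 drops to a single bond. The ring left behind holds C2, C4, C1 and C5 and the two ring carbons with the nitro and methyl groups. Its two double bonds are joined through C4-C1. The ester group stays on C2, which is now a double-bond carbon. The ring carbons that bear the nitro and methyl groups keep their substituents and remain stereocentres, while C2 and C5 are stereocentres in the reactant alone.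

A bond's progress is the share made of its change in Wiberg bond order from end to end of the path; the energies, electronic, in the gas phase, at B3LYP-D3(BJ)/def2-SVP, count from the minimum at the reactant end of the path. 28.3 kcal/mol up to the saddle point, -15.4 kcal/mol from end to end of the path. The saddle point has C2-C9 at 1.85 Å (bond order 0.53) and C5-O8 at 2.12 Å (bond order 0.29). At the saddle point the two breaking bonds have come 54% of their way on the mean; its class, 246 steps computed alike, has a median of 54%, with eight of ten from 53% to 55%: this step lies at that median. Of these steps the half with a reaction energy of -9.5 kcal/mol or under has its saddle points at a median of 54%, the other half at 54%: within a point of each other: in this class the two halves do not part; this step is of the more downhill half. Over 167 classes computed alike the classes' saddle points lie at a median of 26% in the most downhill third of the classes, by their median reaction energies (-107.9 kcal/mol to -35.0 kcal/mol), of 39% in the middle third and of 51% in the third at the uphill end (-7.8 kcal/mol to +38.4 kcal/mol); this step's class, at -9.5 kcal/mol, stands in the middle third; for related steps textbooks know this direction, the more downhill the earlier the saddle point, as the Hammond postulate. Of every 100 steps of this step's class 0 have the bond in C2-C9's place further along at the saddle point, 100 the one in C5-O8's place, and in 0 the two are level or no call can be made; in this step C5-O8 is the further along. In this step's class the bonds have come within one point of the class's median in eight of ten or more of the steps: so much to allow for on a next step of the class.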